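The left side of `CC(=O)N(C)c1ccccc1[C:7]1=[CH:8][C:5](=[O:6])[C:3](=[O:4])[O:9]1>>CC(=O)N(C)c1ccccc1[C:7]([CH:8]=[C:5]=[O:6])=[O:9].[C-:3]#[O+:4]` holds a five-membered ring with two carbonyl groups side by side. C3 carries O4 and C5 carries O6, and these two carbons are bonded to each other. O9 is the ring oxygen, joining C3 to C7. C7 bears the benzene ring, and C8, with a single hydrogen, sits between C7 and C5. On the benzene ring, the carbon next to the one bonded to C7 bears a nitrogen with a methyl group and an acetyl group on it. That amide group is drawn the same on both sides of the arrow.

To get from left to right, O9-C3 and C3-C5 break, C3-O4 rises to a triple bond, and C3 leaves with O4 as carbon monoxide. The step drawn here, read from left to right, is a loss of carbon monoxide from a furan-2,3-dione to an alpha-oxoketene. What remains is an open chain: O9-C7 rises to a double bond, C8-C7 drops to a single bond and C5-C8 rises to a double bond, with O6 still on C5.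

The saddle point and the minima on both sides were optimised at B3LYP-D3(BJ)/def2-SVP in the gas phase, and every other level is a single-point energy on those same structures. How high does the saddle point stand above the ring compound? And how much does that figure differ from one level to another? Barriers are counted from the reactant at its lowest located minimum; unless something else is named they are given in electronic energy, in the gas phase, at B3LYP-D3(BJ)/def2-SVP.

A chemist reading these results can take the shifts ahead of the barriers, one level at a time. For the first of the three other levels, going from B3LYP-D3(BJ)/def2-SVP to M06-2X/6-31G(d)//B3LYP-D3(BJ)/def2-SVP, in electronic energy in the gas phase, raises the barrier, counted from the reactant at its lowest located minimum, by 2.5 kcal/mol. For the second, going from B3LYP-D3(BJ)/def2-SVP to ωB97M-V/def2-TZVP//B3LYP-D3(BJ)/def2-SVP, in electronic energy in the gas phase, moves the barrier, counted from the reactant at its lowest located minimum, by 0.5 kcal/mol, which counts as about the same. For the third, going from B3LYP-D3(BJ)/def2-SVP to ωB97X-D/def2-TZVP//B3LYP-D3(BJ)/def2-SVP, in electronic energy in the gas phase, raises the barrier, counted from the reactant at its lowest located minimum, by 1.3 kcal/mol.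

Now the barriers themselves, with the geometry's own level at the head and the others in the same order. Keeping the structures of the saddle point and of the minima on both sides as B3LYP-D3(BJ)/def2-SVP gave them, the barrier in electronic energy above the reactant at its lowest located minimum in the gas phase is 28.2 kcal/mol at B3LYP-D3(BJ)/def2-SVP, 30.7 kcal/mol at M06-2X/6-31G(d), 27.7 kcal/mol at ωB97M-V/def2-TZVP and 29.5 kcal/mol at ωB97X-D/def2-TZVP.

That leaves the two ends of the reaction: how do the ring compound and the separated products compare in energy? For `CC(=O)N(C)c1ccccc1C1=CC(=O)C(=O)O1` going to `CC(=O)N(C)c1ccccc1C(=O)C=C=O` and `[C-]#[O+]`, the calculation arrives at a reaction energy in electronic energy between the separate, relaxed molecules of the two sides at B3LYP-D3(BJ)/def2-SVP in the gas phase that comes to 21.8 kcal/mol. Then comes a reaction energy in electronic energy between the separate, relaxed molecules of the two sides at M06-2X/6-31G(d)//B3LYP-D3(BJ)/def2-SVP in the gas phase that comes to 19.7 kcal/mol. Next stands a reaction energy in electronic energy between the separate, relaxed molecules of the two sides at ωB97M-V/def2-TZVP//B3LYP-D3(BJ)/def2-SVP in the gas phase that comes to 13.4 kcal/mol. The series closes with a reaction energy in electronic energy between the separate, relaxed molecules of the two sides at ωB97X-D/def2-TZVP//B3LYP-D3(BJ)/def2-SVP in the gas phase that comes to 15.3 kcal/mol.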